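`o1[cH:9][cH:6][cH:1][cH:2]1.O=C/[CH:7]=[CH:5]/Cl`

On seeing the structures, the forecaster thought of a cycloaddition in which a five-membered ring with one oxygen supplies four carbons and the alkene of a chlorinated enal supplies two. The drawn structures show what has to happen. C9 and C2 are the two ring carbons next to the oxygen, C7 carries the aldehyde group and C5 carries the chlorine. C9-C7 forms and C2-C5 forms, so the oxygen ends as the bridge of a bicyclic ether. The reacting atoms make a ring of six atoms at the saddle point, in an endo arrangement, with the aldehyde carbonyl group s-cis to the reacting double bond beside it.

The forecaster reasoned that the aldehyde group would pull electrons out of the alkene and polarise it. It reasoned that C5 should then be the terminus that the ring carbons attack most readily, and that the chlorine would temper this polarisation but keep its sense. The bond to C5 was therefore expected to be the shorter of the two at the saddle point, and the bond to C7 was expected to be the longer. For the barrier, the forecaster argued that the ring would have to give up its delocalisation, so that distorting both molecules should be costly. It reasoned that bringing two molecules together would add a further penalty in free energy. As to the position of the saddle point, the forecaster judged that both new bonds would still be beyond their final lengths while the ring would already have lost planarity, and it concluded that the transition state should be central.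

Now the calculation, with names for the two molecules: partner A is `[cH:1]1[cH:6][cH:9]o[cH:2]1`, which bears C1, C2, C6 and C9, and partner B is `O=C/[CH:7]=[CH:5]/Cl`, which bears C5 and C7. The geometry comes before the energies. The optimised saddle point has C9-C7 measuring 2.58 Å at the transition state, and the forecast of 2.45 Å for C9-C7 is 0.13 Å shorter than the calculated value and counts as a hit. The other new bond is found as C2-C5 measuring 1.83 Å; here the forecast of 2.15 Å for C2-C5 is 0.32 Å longer than the calculated value. At the far end of the path stand C9-C7 measuring 1.59 Å at the product end of the path and C2-C5 measuring 1.56 Å.

How far has each bond come in electronic terms? A convention is needed for that question: bond orders are Wiberg bond orders in the IAO basis and charges are IAO charges, at B3LYP-D3(BJ)/def2-SVP. On this scale C9-C7 has made 25% of its change in bond order at the transition state, whereas C2-C5 has made 65% of its change in bond order. The average is the next quantity to ask for: the two forming bonds have made 45% of their change in bond order on average. Regarding the place of the saddle point on the path, the blind forecast that the transition state would be central holds: the saddle point is central.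

The charge that passes between the molecules is also available: partner A has given up 0.28 e of charge at the transition state.

What remains is the height of the barrier, and the energies need a convention of their own: the level is ωB97M-V/def2-TZVP//B3LYP-D3(BJ)/def2-SVP in the gas phase and the energies are given in free energy (harmonic, 1 M), unless something else is named; a barrier is counted from the separated molecules. The electronic barrier can be taken apart into distortion and interaction: the 19.3 kcal/mol of electronic energy to distort partner A, the 19.8 kcal/mol of electronic energy to distort partner B and the electronic interaction energy of -23.8 kcal/mol between them add up to the barrier of 15.3 kcal/mol in electronic energy above the separated molecules at B3LYP-D3(BJ)/def2-SVP in the gas phase. In free energy, the climb from the two separate molecules to the saddle point comes out as a 31.8 kcal/mol barrier in free energy (harmonic, 1 M) above the separated molecules at ωB97M-V/def2-TZVP//B3LYP-D3(BJ)/def2-SVP in the gas phase. The blind forecast of 25.0 kcal/mol for the barrier in free energy (harmonic, 1 M) above the separated molecules at ωB97M-V/def2-TZVP//B3LYP-D3(BJ)/def2-SVP in the gas phase lies 6.8 kcal/mol under the calculated value.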